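`C/[N:8]=[CH:4]/[NH:3][C:7]#N`

N8-C7 has to be made and N3-C7 has to be broken in the step `C/[N:8]=[CH:4]/[NH:3][C:7]#N>>[H]/[N:3]=[CH:4]/[N:8](C)[C:7]#N`. The class of this step gathers steps that start from one molecule, drawn from two public data sets and recomputed alike, in each of which, as here, a carbon-nitrogen bond forms, a carbon-nitrogen bond breaks, a carbon-nitrogen single bond becomes a double bond and a carbon-nitrogen double bond becomes a single bond. In the steps of one class the same bonds change and the same ones share an atom; the members have at most 9 non-hydrogen atoms.

What is the reactant? It is an open-chain formamidine with a methyl group on one nitrogen and a cyano group on the other. C4 bears one hydrogen and links the two nitrogens. N8 bears the methyl group and is joined to C4 by a double bond. N3 bears one hydrogen and the cyano group, whose carbon is C7, and is joined to C4 by a single bond.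

Where does the cyano group go? It passes from one nitrogen of the chain to the other: C7 gives up its bond to N3 and takes up a bond to N8.

What happens to the bonds of the chain? N3-C4 rises to a double bond, and C4-N8 drops to a single bond.

What is new in the product? N3 now bears its hydrogen and a double bond to C4. N8 now bears three single bonds: to the methyl group, to C4 and to the cyano carbon C7.

What do the reacting atoms form on the way? At the saddle point they form a ring of four atoms.

Both barriers are electronic energies in the gas phase, counted from the minimum at the reactant end of the path, on geometries from B3LYP-D3(BJ)/def2-SVP.

Between B3LYP/def2-SVP and B3LYP-D3(BJ)/def2-SVP this step's barrier moves by -0.4 kcal/mol: from 45.4 kcal/mol to 45.0 kcal/mol. In its class, 83 steps computed alike, the same change comes to 0.0 kcal/mol in the median and to between -0.8 kcal/mol and +0.7 kcal/mol in eight of ten: this step lies inside that span. In the median the class hardly moves, by 0.0 kcal/mol: what matters is the allowance; for a next step computed alike expect the barrier at B3LYP-D3(BJ)/def2-SVP within 0.8 kcal/mol of its barrier at B3LYP/def2-SVP plus the class's median: of the steps counted, eight of ten or more bear that out. With nothing added this step's barriers at B3LYP/def2-SVP and at B3LYP-D3(BJ)/def2-SVP lie 0.4 kcal/mol apart; adding the median gives 45.4 kcal/mol and leaves 0.4 kcal/mol: within the allowance. This step belongs to the 83 steps counted.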